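I begin with the bonds to make and break in `COc1c(O)cc([C@H]2Oc3cc(O)cc(c3C[C@H]2OC(=O)c2cc(c(O)c(c2)O)O)O)[c:2]c1OC[CH:7]=[CH2:6]>>c1([C@H]2Oc3cc(cc(c3C[C@H]2OC(=O)c2cc(O)c(c(O)c2)O)O)O)cc(O)c(c2[c:2]1[CH2:6][CH:7]CO2)OC`. C6-C2 forms. As drawn, nothing breaks. C6-C7 becomes single. In kind, the step is a six-membered ring closure by an aryl radical on an allyl group.

Now the neighbours. C2 is the aryl carbon that bears the radical. One ring neighbour of C2 carries the oxygen of the allyl ether. The other carries an oxygen-containing ring with an ester group on it. C6 is the terminal methylene carbon of the allyl group. C7 is the inner carbon, joined through a methylene group to that ether oxygen. In the product, C7 bears the radical.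

I have two geometric questions. How close do C6 and C2 come at the saddle point? How far has C6-C7 stretched there? I take the drawn double bond as my reference: C6-C7 has C6-C7 at 1.32 Å at the reactant end. The saddle point has C6-C2 of length 2.33 Å in the transition state and a C6-C7 distance of 1.34 Å at the saddle. Now I look at the new ring. The computation gives C6-C2 measuring 1.51 Å at the product end alongside a C6-C7 distance of 1.48 Å at the path's end.

I am ready for the energies. How high is the barrier, and where does the step end? For the energies, barriers start from the minimum at the start of the path, as gas-phase electronic energy. Behind both geometries and energies stands OrbMol v2 (a neural network potential). For this closure I write down a barrier that comes to 5.8 kcal/mol. For the balance of the step I write down a reaction energy of -38.2 kcal/mol between the path's two minima. The barrier rests on a single initial conformer. The potential was fitted to ωB97M-V/def2-TZVPD.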